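`Fc1cc(F)cc([C:6]([CH:10]=[C:9]=[O:1])=[O:3])c1.C[C:2]#[C:5]C`

When five versions of one ring-forming reaction differ only in the group on C6, what goes along with the height of the barrier? The 3,5-difluorophenyl member stands for all five: `Fc1cc(F)cc([C:6]([CH:10]=[C:9]=[O:1])=[O:3])c1.C[C:2]#[C:5]C>>C[c:2]1[o:3][c:6](-c2cc(F)cc(F)c2)[cH:10][c:9](=[O:1])[c:5]1C`. The partner `C[C:2]#[C:5]C` is the same throughout. Two new bonds form between the partners. O3-C2 joins the oxygen of the carbonyl group on C6 to one alkyne carbon, and C9-C5 joins the carbon that carries O1 to the other alkyne carbon. No atom leaves either partner. The product holds a six-membered ring with one oxygen in it. In that ring, O3 lies between C2 and C6, and C10 lies between C6 and C9.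

What differs is the group on C6, and it stands directly on the reacting skeleton. C6 is bonded to O3 and to C10, and it forms neither of the new bonds itself. As drawn, the five fall into three groups by the atom attached to C6. In `[O:1]=[C:9]=[CH:10][C:6](=[O:3])c1cc(F)cc(F)c1` and `[O:1]=[C:9]=[CH:10][C:6](=[O:3])c1cccc(Cl)c1`, the 3,5-difluorophenyl and the 3-chlorophenyl member, that atom is a carbon of a benzene ring. In `[O:1]=[C:9]=[CH:10][C:6](=[O:3])C1CCCC1` and `COC(OC)[C:6](=[O:3])[CH:10]=[C:9]=[O:1]`, the cyclopentyl and the dimethoxymethyl member, it is a saturated carbon, and in the dimethoxymethyl member that carbon bears two oxygens. In `[O:1]=[C:9]=[CH:10][C:6](=[O:3])Oc1ccccc1`, the phenoxy member, it is an oxygen that links C6 to a benzene ring.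

How high are the barriers? Throughout, energies are given in electronic energy at ωB97M-V/def2-TZVP//B3LYP-D3(BJ)/def2-SVP in the gas phase, unless something else is named, and a barrier is counted from the complex of the two partners. For the two members with a benzene ring on C6, the lowest barriers in electronic energy above the complex of the two partners at ωB97M-V/def2-TZVP//B3LYP-D3(BJ)/def2-SVP in the gas phase in the series are about the same: 25.4 kcal/mol for the 3,5-difluorophenyl member and 26.0 kcal/mol for the 3-chlorophenyl member. Set side by side, the barrier in electronic energy above the complex of the two partners at ωB97M-V/def2-TZVP//B3LYP-D3(BJ)/def2-SVP in the gas phase for the cyclopentyl member, 27.2 kcal/mol, is lower than that for the phenoxy member, 28.5 kcal/mol. The dimethoxymethyl member comes out with a 27.5 kcal/mol barrier in electronic energy above the complex of the two partners at ωB97M-V/def2-TZVP//B3LYP-D3(BJ)/def2-SVP in the gas phase for the dimethoxymethyl member. The calculation finds a range of 3.1 kcal/mol between the lowest and the highest value of the barrier in electronic energy above the complex of the two partners at ωB97M-V/def2-TZVP//B3LYP-D3(BJ)/def2-SVP in the gas phase in the series.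

Which other quantity changes from member to member along with these barriers? The first candidate is the energy of the whole reaction. In rising order of the reaction energy in electronic energy between the minima at the two ends of the path at ωB97M-V/def2-TZVP//B3LYP-D3(BJ)/def2-SVP in the gas phase: the cyclopentyl member, -50.7 kcal/mol, and the 3,5-difluorophenyl member, -50.3 kcal/mol, and the dimethoxymethyl member, -50.1 kcal/mol, and the 3-chlorophenyl member, -49.9 kcal/mol, about the same; the phenoxy member, -37.2 kcal/mol.

The next place to look is the transition state itself. The bond orders are of Wiberg's kind, in the IAO basis, at B3LYP-D3(BJ)/def2-SVP. The transition state is early in all five members. Which of the two new bonds has come further at that point? C9-C5 is further along than O3-C2 at the transition state of the phenoxy member, and at the transition state of the dimethoxymethyl member, C9-C5 is further along than O3-C2. For C9-C5 across the series, in rising order of the share of its change in bond order that C9-C5 has made at the transition state: the dimethoxymethyl member, 41%, and the cyclopentyl member, 42%, and the 3,5-difluorophenyl member, 45%, and the 3-chlorophenyl member, 46%, about the same; the phenoxy member, 53%. For the other new bond, O3-C2 stands at 9% of its change in bond order at the transition state of the phenoxy member, and O3-C2 stands at 12% of its change in bond order at the transition state of the dimethoxymethyl member.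

The distances give a second view of the same two bonds. For the carbon end, in rising order of the length of C9-C5 at the transition state: the phenoxy member, 1.80 Å; the 3,5-difluorophenyl member, 1.87 Å, and the 3-chlorophenyl member, 1.87 Å, about the same; the cyclopentyl member, 1.92 Å, and the dimethoxymethyl member, 1.94 Å, about the same. Does this distance go along with the barrier?

Among the five members, in four of the seven pairs that differ in both, the lower barrier in electronic energy above the complex of the two partners at ωB97M-V/def2-TZVP//B3LYP-D3(BJ)/def2-SVP in the gas phase goes with the shorter C9-C5 distance at the transition state, in the other three with the longer: the two do not go one way together.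

Now the distance at the oxygen end. In rising order of the length of O3-C2 at the transition state: the dimethoxymethyl member, 2.35 Å, and the cyclopentyl member, 2.36 Å, about the same; the 3,5-difluorophenyl member, 2.40 Å, and the 3-chlorophenyl member, 2.40 Å, and the phenoxy member, 2.41 Å, about the same. And does the barrier go along with this length?

Among the five members, in four of the five pairs that differ in both, the lower barrier in electronic energy above the complex of the two partners at ωB97M-V/def2-TZVP//B3LYP-D3(BJ)/def2-SVP in the gas phase goes with the longer O3-C2 distance at the transition state, in the other one with the shorter; in two further pairs the barrier differs though that distance does not.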